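Which bonds does the step `C/[N:4]=[N+:3](\C)[N-:6]c1cccc(Cl)c1.C[C:5]#[CH:2]>>C[N:4]1[N:3](C)[N:6](c2cccc(Cl)c2)[CH:2]=[C:5]1C` make and change, and how high is its barrier?

The azimine `C/[N:4]=[N+:3](\C)[N-:6]c1cccc(Cl)c1` is a chain of three nitrogens, N4, N3 and N6, with no hydrogen on any of them. N4 bears a methyl group and is drawn with a double bond to N3. N3 bears a second methyl group and the formal positive charge. N6 bears the formal negative charge and a phenyl ring with a chlorine at its meta position. The partner is propyne, `C[C:5]#[CH:2]`, whose triple bond C5-C2 has a methyl group on C5 and a hydrogen on C2.

As drawn, from left to right, this step is a 1,3-dipolar cycloaddition of an azimine to an alkyne.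

Two bonds form, and each joins an end nitrogen of the chain to one carbon of the alkyne. N4-C5 links the nitrogen with the methyl group to the carbon with the methyl group. N6-C2 links the nitrogen with the aryl group to the carbon with the hydrogen. N4-N3 drops to a single bond. C5-C2 drops to a double bond. The product `CC1=CN(c2cccc(Cl)c2)N(C)N1C` is a five-membered ring with no formal charge on any atom, and each of its three nitrogens has three single bonds.

The barriers told here are electronic energies, all at B3LYP-D3(BJ)/def2-SVP; nothing was optimised in a solvent model: the gas-phase geometries are kept, and the energy in such a model is computed on them as they are; barriers are heights above the separated molecules. In the gas phase this step's barrier is 14.5 kcal/mol; in a conductor-like polarizable continuum model of acetonitrile it is 17.2 kcal/mol, and the shift is +2.7 kcal/mol. With 406 steps of this class counted, a median shift of +3.6 kcal/mol is found, and a span of +1.4 kcal/mol to +5.9 kcal/mol for eight of ten; this step belongs to those counted and lies within that span. With a further step of the class in view, the barrier in the gas phase plus 3.6 kcal/mol serves as the estimate of the one in the conductor-like model of acetonitrile; that estimate has a margin of 2.3 kcal/mol, the farthest that the span runs from its median; such a margin leaves the continuum model's own error aside; more than half of the median shift is margin here (2.3 kcal/mol of 3.6 kcal/mol): the direction carries to a further step, the size much less so. Taking this step as the case, 14.5 kcal/mol plus 3.6 kcal/mol is 18.1 kcal/mol; computed in the conductor-like model of acetonitrile, the barrier is 17.2 kcal/mol; the two lie 0.9 kcal/mol apart, inside the margin; the barrier in the gas phase, left as it is, lies 2.7 kcal/mol from the value computed in the conductor-like model of acetonitrile.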